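`C[C:5](=[CH2:1])[CH2:6]/[CH:3]=[CH:2]/O`

Question: what does exchanging the hydroxy group on C2 for a methyl group do to the barrier of this fragmentation, and what differs at the transition state?

Begin with the structures as drawn. The hydroxy member is `C[C:5](=[CH2:1])[CH2:6]/[CH:3]=[CH:2]/O`, the methyl member is `C[C:5](=[CH2:1])[CH2:6]/[CH:3]=[CH:2]/C`. In each, the varied group sits directly on C2, an atom of the reacting ring that gives up a hydrogen. C2 is doubly bonded to C3, and C3 is joined to the methylene carbon C6. C6 hangs on C5, which carries a methyl group and the terminal methylene C1. In the step C1-H2 forms, H2-C2 breaks and C6-C3 breaks, through a ring of six atoms. The fragments are isobutene and an alkyne that keeps the varied group on C2.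

From the structures alone, the forecaster reasoned that the deciding matter is how each group tolerates the passage of C2 from a doubly bonded to a triply bonded carbon. It reasoned that a methyl group should be at ease on either kind of carbon. The hydroxy group was thought to conjugate with the double bond of the reactant, and that support was expected to be largely gone at the alkyne carbon. The forecaster assumed that the transition state would inherit a good share of this penalty. The inductive pull of oxygen on C2 was expected to count for little.

For the energies a convention is needed: unless something else is named, an energy here is an electronic energy at ωB97M-V/def2-TZVP on geometries from B3LYP-D3(BJ)/def2-SVP in the gas phase, and a barrier is counted from the minimum at the reactant end of the path. On the direction of the effect, the blind forecast that the methyl member would have the lower barrier holds: the barrier in electronic energy above the minimum at the reactant end of the path at ωB97M-V/def2-TZVP//B3LYP-D3(BJ)/def2-SVP in the gas phase for the hydroxy member, 81.0 kcal/mol, is higher than that for the methyl member, 71.6 kcal/mol. The calculation gives the difference directly: the barrier in electronic energy above the minimum at the reactant end of the path at ωB97M-V/def2-TZVP//B3LYP-D3(BJ)/def2-SVP in the gas phase of the hydroxy member lies 9.4 kcal/mol above that of the methyl member. On the size of the gap, the blind forecast of 5.0 kcal/mol for the gap by which the methyl member would lie below the other, both barriers taken in electronic energy above the minimum at the reactant end of the path at ωB97M-V/def2-TZVP//B3LYP-D3(BJ)/def2-SVP in the gas phase, came out 4.4 kcal/mol too small.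

Now to where the step ends. The calculation finds that the reaction energy in electronic energy between the minima at the two ends of the path at ωB97M-V/def2-TZVP//B3LYP-D3(BJ)/def2-SVP in the gas phase for the hydroxy member, 43.2 kcal/mol, is higher than that for the methyl member, 32.3 kcal/mol.

Next the transition states. As to how bond change is gauged, the bond orders are of Wiberg's kind, in the IAO basis, at B3LYP-D3(BJ)/def2-SVP. According to the calculation, the transition state is late in both members. The group sits on C2, and the bond to ask about at once is H2-C2, with its counterpart C1-H2. In the hydroxy case, H2-C2 and C1-H2 are about equally far along at the transition state of the hydroxy member, and C1-H2 at the transition state of the hydroxy member, 1.25 Å, is shorter than H2-C2, 1.55 Å. In the methyl case, H2-C2 and C1-H2 are about equally far along at the transition state of the methyl member. Set side by side, the two members are about the same in the C1-H2 distance, the H2-C2 distance, the mean share of their change in bond order that the three forming and breaking bonds have made and the synchronicity, all at the transition state. That leaves the carbon-carbon bond at the neighbouring atom C3, where the calculation gives that C6-C3 at the transition state of the hydroxy member, 2.16 Å, is longer than that bond at the transition state of the methyl member, 2.08 Å.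

Which C6-C3 distance goes with which barrier in this pair?

In this pair the lower barrier in electronic energy above the minimum at the reactant end of the path at ωB97M-V/def2-TZVP//B3LYP-D3(BJ)/def2-SVP in the gas phase goes with the shorter C6-C3 distance at the transition state.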